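Notes on one step, for later. The forecaster could see the structures, the bonds that change and what was asked; it could see no number of the calculation. The step as drawn: `[CH:5](/c1ccccc1OC(C)C)=[C:9](\c1nc2ccccc2s1)[CH2:4].S(c1ccccc1)(=O)([CH:3]=[CH2:6])=O>>n1c2c(cccc2)sc1/[C:9](=[CH:5]/c1c(cccc1)OC(C)C)[CH2:4][CH2:6][CH:3]S(=O)(=O)c1ccccc1`

As drawn, the step is an addition of a carbon radical to an alkene that bears an acceptor group.

Reading the drawing: C9 of the substrate carries the benzothiazolyl group and is joined to both C4 and C5. C5 carries the aryl ring with its isopropoxy group. In the phenyl vinyl sulfone, C6 is the unsubstituted end and C3 bears the sulfonyl group. C4-C6 is the bond drawn as forming, and C6-C3 drops to a single bond. In the drawn product, C3 is the radical carbon next to the sulfonyl group.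

The forecaster pictured a delocalized allyl radical in the substrate, with spin shared between C4 and C5. It reasoned that the spin at C5 would spread into the aryl ring and give strong stabilization. The forecaster argued that attack through C4 would sacrifice all of this delocalization. It judged that the sulfonyl group should give the product radical only modest stabilization. The forecaster concluded that the intrinsic barrier should be fairly high for a radical addition.

A polar match was expected to work against that. The forecaster reasoned that the sulfonyl group would make the alkene electron-poor and that the aryl-conjugated radical would be somewhat nucleophilic. It expected this match to lower the barrier compared with addition to a plain alkene. Its barrier was expected to come from the balance of lost delocalization and polar assistance.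

The forecaster reasoned that a step short of strongly exothermic should have C4-C6 moderately advanced at the saddle point. It expected that length to be slightly shorter than in additions of reactive alkyl radicals.

Now the calculation. For everything below, gas-phase electronic energy is meant, counted from the two partners' complex.

The source of both energies and geometries is the neural network potential OrbMol v2.

The calculation puts the step at a 17.9 kcal/mol barrier. The blind guess of 14.0 kcal/mol for the barrier ended up 3.9 kcal/mol too low. One conformer and arrangement of the partners was followed, and a lower one is not ruled out.

For the step as a whole there is a -8.4 kcal/mol reaction energy, from one end of the path to the other.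

Next, the carbon framework around C4 and C6. The optimised structures give C6-C3 at 1.32 Å in the path's first minimum, C9-C4 measuring 1.36 Å at the start of the path and C5-C9 measuring 1.42 Å at the reactant end of the path. Next come C6-C3 measuring 1.37 Å in the transition state, C9-C4 measuring 1.43 Å in the transition structure and C5-C9 measuring 1.36 Å at the saddle. Then I note C6-C3 of length 1.48 Å at the end of the path, C9-C4 measuring 1.51 Å at the path's end and C5-C9 measuring 1.34 Å at the path's end.

On the bond being made, the calculation shows C4-C6 of length 1.55 Å at the product end. Beside it stands C4-C6 measuring 2.11 Å at the transition state. The guess of 2.24 Å for C4-C6 turned out 0.13 Å too long. The potential approximates ωB97M-V with def2-TZVPD.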